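The forecaster could see the structures, the bonds that change, the level and the medium; it could see no number of the calculation. The step as drawn is `CC(=O)N(C)c1ccccc1[C:3]1=[CH:5][C:2](=[O:1])[C:8](=[O:6])[O:10]1>>CC(=O)N(C)c1ccccc1[C:3]([CH:5]=[C:2]=[O:1])=[O:10].[C-:8]#[O+:6]`. As drawn, from left to right, this step is a loss of carbon monoxide from a furan-2,3-dione to an alpha-oxoketene.

What do the drawings show? The reactant holds a five-membered ring with two adjacent carbonyl groups. Its ring atoms are O10, C3, C5, C2 and C8, with O6 on C8 and O1 on C2. C3 carries an aryl ring, and the neighbouring carbon of that aryl ring bears the nitrogen of an acetamide group. Two bonds break, O10-C8 and C8-C2, and C8 leaves with O6 as carbon monoxide. In the open chain that stays behind, O10-C3 rises to a double bond, C2-C5 rises to a double bond and C5-C3 drops to a single bond; in the carbon monoxide, C8-O6 rises to a triple bond.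

What should the transition state look like from these structures alone? The forecaster reasoned that no new bond between the fragments would form. It expected the barrier to be paid by bond stretching. The forecaster judged that the aryl group on C3 and the remote acetamide would contribute little. The forecaster argued that the bond between the adjacent carbonyl carbons C2 and C8 was weak and polarised. That bond should stretch beyond a normal single bond. The forecaster reasoned that O10-C8 kept some lone-pair conjugation into the departing carbonyl. That bond should lengthen only moderately. The forecaster pictured one bond far advanced and the other not. The transition state should be central overall.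

What lengths does the optimisation reach? Take the carbon-oxygen bond. The optimised structures have O10-C8 at 1.39 Å at the reactant end of the path and O10-C8 at 2.04 Å at the transition state. The forecast of 1.65 Å for O10-C8 was 0.39 Å too short.

The carbon-carbon bond comes next. Along the same path the structures have C8-C2 at 1.56 Å at the reactant end of the path and C8-C2 at 2.07 Å at the transition state. The forecast of 2.05 Å for C8-C2 was 0.02 Å too short, which counts as a hit.

How high is the climb to this structure? Barriers are counted from the minimum at the reactant end of the path; unless something else is named they are given in electronic energy, in the gas phase, at B3LYP-D3(BJ)/def2-TZVP//B3LYP-D3(BJ)/def2-SVP. Keeping the structures of the saddle point and of the minima on both sides as B3LYP-D3(BJ)/def2-SVP gave them, the barrier in electronic energy above the minimum at the reactant end of the path in the gas phase is 28.2 kcal/mol at B3LYP-D3(BJ)/def2-SVP, 26.8 kcal/mol at B3LYP/6-31G(d), 28.2 kcal/mol at M06-2X/6-311+G(d,p), 31.6 kcal/mol at PBE0-D3(BJ)/def2-TZVP and 24.6 kcal/mol at B3LYP-D3(BJ)/def2-TZVP. The blind forecast of 30.0 kcal/mol for the barrier in electronic energy above the minimum at the reactant end of the path at B3LYP-D3(BJ)/def2-TZVP//B3LYP-D3(BJ)/def2-SVP in the gas phase was 5.4 kcal/mol too high.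

What does the step cost overall, and what does a medium do? The whole step carries a 12.4 kcal/mol reaction energy in electronic energy between the minima at the two ends of the path at B3LYP-D3(BJ)/def2-TZVP//B3LYP-D3(BJ)/def2-SVP in the gas phase. Going from the gas phase to the SMD (solvation model based on density) continuum model of toluene at B3LYP-D3(BJ)/def2-SVP, in electronic energy, raises the barrier, counted from the reactant at its lowest located minimum, by 2.9 kcal/mol. Going from the gas phase to the SMD (solvation model based on density) continuum model of acetonitrile at B3LYP-D3(BJ)/def2-SVP, in electronic energy, raises the barrier, counted from the reactant at its lowest located minimum, by 4.5 kcal/mol.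

How far have the bonds come at the top of the climb? Charges are IAO charges and bond orders are Wiberg bond orders in the IAO basis, at B3LYP-D3(BJ)/def2-SVP. Along the path the bonds change in one stage. The two breaking bonds show O10-C8 with a bond order of 0.27 at the transition state and C8-C2 with a bond order of 0.37. In the chain that stays behind, the calculation has O10-C3 with a bond order of 1.53, C2-C5 with a bond order of 1.43 and C5-C3 with a bond order of 1.22. The departing carbon appears with a charge of 0.47 e on C8 at the reactant end of the path and a charge of 0.27 e on C8 at the transition state. The structure has a synchronicity of 0.89 at the transition state. O10-C8 has made 73% of its change in bond order at the transition state. C8-C2 has made 58% of its change in bond order. The guess that C8-C2 would be far ahead of O10-C8 does not hold: O10-C8 is further advanced. The two breaking bonds have made 65% of their change in bond order on average. The blind forecast that the transition state would be central does not hold: the saddle point is late.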